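Let us put the two reactants side by side, `C/[CH:7]=[C:2](\C)[C:1](C)=O` and `C[C:1](=O)/[C:2](C)=[CH:7]/CN`. One thing is changed between them: the group on C7 is a methyl in one and an aminomethyl in the other. Everything else in the skeleton is drawn the same.

Where does that group sit? C7 is one of the reacting atoms. In the reactant it carries H7 and is double-bonded to C2, and C2 carries the acetyl carbon C1. Written out for the methyl member, the step is `C[C:1](=O)/[C:2](C)=[CH:7]/C>>C[CH:1]=O.C[C:7]#[C:2]C`. Reading the drawing: C7-H7 breaks, C1-H7 forms, C1-C2 breaks, and the products are acetaldehyde and an alkyne. The reacting atoms C1, C2, C7 and H7 form a ring of four atoms at the transition state. The amino nitrogen itself is one carbon removed from C7 and changes no bond.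

We write our questions on the board. What does the new group do to the barrier? How far has C7-H7 come at each saddle point, and how do C1-H7 and C1-C2 stand beside it? What does the change do to the reaction energy?

The conventions come before any energy: the level is B3LYP-D3/TZVP in the gas phase and the energies are given in electronic energy, unless something else is named; a barrier is counted from the reactant as the data set optimised it on its own. The energies are the RGD1 data set's own, at B3LYP-D3/TZVP; the set assigned each saddle point to its reaction with a trained classifier and reports no path followed from any of them at a DFT level; bond orders and charges are ours, at B3LYP-D3(BJ)/def2-SVP on the data set's geometries.

Now the barrier, where the calculation finds that going from the methyl member to the aminomethyl member lowers the barrier in electronic energy at B3LYP-D3/TZVP in the gas phase (above the reactant as the data set optimised it on its own) by 2.5 kcal/mol, from 91.8 kcal/mol to 89.3 kcal/mol.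

We turn to the saddle points, and for that we need a measure of how far a bond has changed: the bond orders are of Wiberg's kind, in the IAO basis, at B3LYP-D3(BJ)/def2-SVP on the data set's geometries. The group stands on C7. The bond we ask about next is C7-H7, set against the carbon-carbon bond that breaks. In one picture, at the transition state of the methyl member, C1-C2 is less advanced than C7-H7. In the other, at the transition state of the aminomethyl member, C1-C2 is less advanced than C7-H7.

Then the new bond to hydrogen at the carbonyl carbon, again set against C1-C2. We find that C1-H7 is further along than C1-C2 at the transition state of the methyl member, and that at the transition state of the aminomethyl member, C1-H7 is further along than C1-C2.

Where does each saddle point lie between its two sides? By the bond orders, the transition state is central in both members.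

With the two pictures held against each other bond by bond, the two members are about the same in the mean share of their change in bond order that the three forming and breaking bonds have made, the share of its change in bond order that C1-H7 has made, the share of its change in bond order that C7-H7 has made, the share of its change in bond order that C1-C2 has made and the synchronicity, all at the transition state.

That leaves the product side, acetaldehyde in both and an alkyne that keeps the varied group on C7. The products `CC=O` and `CC#CC` come with a reaction energy of 39.1 kcal/mol in electronic energy at B3LYP-D3/TZVP in the gas phase (between the molecules of the two sides, each as the data set optimised it on its own) for the methyl member. With `CC#CCN` as the alkyne we have a reaction energy of 37.5 kcal/mol in electronic energy at B3LYP-D3/TZVP in the gas phase (between the molecules of the two sides, each as the data set optimised it on its own) for the aminomethyl member. Set side by side, the computed result is that the reaction energy in electronic energy at B3LYP-D3/TZVP in the gas phase (between the molecules of the two sides, each as the data set optimised it on its own) for the methyl member, 39.1 kcal/mol, is higher than that for the aminomethyl member, 37.5 kcal/mol.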